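How far off was a forecast of this step that was made from the structures alone?

Let us begin with what the forecaster could see, and what not. The forecaster could see the drawn structures and the bonds that change, and it could see no number of the calculation. Here is the reaction as drawn: `c1(=O)c(CC=C(C)C)[c:5]([O-:3])cc(C)o1.[Cl:2][CH2:9]C(NC)=O>>c1(=O)c([c:5](cc(C)o1)[O:3][CH2:9]C(NC)=O)CC=C(C)C.[Cl-:2]`.

The change drawn is a halide displacement at carbon by an aryloxide.

In the substrate a six-membered ring with one ring oxygen bears O3 on C5, and O3 carries the formal negative charge. In the chloroacetamide C9 stands between the amide carbonyl carbon and Cl2. O3-C9 forms and C9-Cl2 breaks.

Now take the forecaster's reasoning as it went. The forecaster reasoned that this anion would be a poor nucleophile for an oxyanion. The forecaster thought that its charge would be spread through the ring onto the ring carbonyl, so that O3 would be much less basic than a simple phenoxide. The forecaster reasoned that the amide carbonyl next to C9 should activate that carbon. It expected the electronic energy of the transition state to lie a short step above the isolated molecules. It reasoned that joining two species into one should add a further free-energy cost, and it guessed a barrier from those two terms.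

The forecaster assumed that a delocalised anion and bare chloride would leave the step with little driving force. The forecaster judged that this should favour a fairly late transition state. It guessed a length for a substantially stretched carbon-chlorine bond, and it guessed another for the forming oxygen-carbon bond.

We can now set the calculation beside all that, one item at a time.

The origin of energies and coordinates is OrbMol v2 (a neural network potential).

Barriers count from the isolated molecules, as gas-phase free energy (low modes after Grimme, 1 atm and 298 K), unless said otherwise.

The climb for this step comes out as a barrier of 19.0 kcal/mol. The blind forecast of 16.0 kcal/mol for the barrier lies 3.0 kcal/mol under the calculated value. The path began from one initial conformer.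

Look next at the geometry of the saddle point, where the computation shows O3-C9-Cl2 at 173° at the saddle point. GFN2-xTB yielded charges and Wiberg bond orders. The same structure has O3-C9 with a bond order of 0.44 at the transition state and C9-Cl2 with a bond order of 0.35, beside C5-O3 with a bond order of 1.27. As for the two partners, the substrate has given up charge at the saddle point, and the chloroacetamide has taken up charge at the transition state.

Now the bond that breaks. In the chloroacetamide the computation yields C9-Cl2 at 1.80 Å at the reactant end. The saddle point has C9-Cl2 of length 2.38 Å at the transition state. The guess of 2.22 Å for C9-Cl2 is 0.16 Å shorter than the calculated value.

That leaves the new bond. The optimised product has O3-C9 measuring 1.43 Å at the end of the path, and the saddle point has O3-C9 measuring 1.91 Å in the transition state. The forecast of 1.90 Å for O3-C9 is 0.01 Å shorter than the calculated value. The potential was trained to match ωB97M-V in def2-TZVPD.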